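`CC[CH:7]=[C:3]=O.COC=[C:4]=[O:9]`

An ethyl group sits on C7 of the ketene `CC[CH:7]=[C:3]=O`, and C7 is doubly bonded to C3, the central carbon of that ketene. In the other ketene, `COC=[C:4]=[O:9]`, a methoxy group sits on the carbon next to C4, and C4 is doubly bonded to O9. The reaction as drawn is `CC[CH:7]=[C:3]=O.COC=[C:4]=[O:9]>>CC[C@H:7]1[C:3](=O)[O:9]/[C:4]1=C/OC`. As drawn, from left to right, this step is a [2+2] cycloaddition of two ketenes to a 4-alkylidene beta-lactone (the diketene type). The product, `CC[C@H:7]1[C:3](=O)[O:9]/[C:4]1=C/OC`, contains a four-membered ring made of three carbons and one oxygen. Two bonds are new on the product side. C7-C4 forms between the ethyl-bearing carbon of one ketene and the central carbon of the other. C3-O9 forms between the central carbon of the ethyl-substituted ketene and the oxygen of the methoxy-substituted ketene. C7-C3 drops to a single bond, and C4-O9 drops to a single bond. In the product, C7 carries a hydrogen and the ethyl group as well as its two ring bonds, and it is drawn as a stereocentre of defined configuration. The oxygen of the ethyl-substituted ketene stands outside the ring as the carbonyl oxygen on C3. C4 carries an exocyclic double bond to the methoxy-bearing carbon, drawn with a defined geometry. The comparison is of electronic energies in the gas phase; the geometries come from B3LYP-D3(BJ)/def2-SVP and stay the same at both levels; a reaction energy is the difference between the separate, relaxed molecules of the two sides. At M06-2X/def2-TZVP this step's reaction energy is -38.1 kcal/mol; at ωB97M-V/def2-TZVP it is -39.7 kcal/mol, a shift of -1.6 kcal/mol. In this class, with 134 steps counted, shifts run from -2.5 kcal/mol to -1.3 kcal/mol in eight cases of ten, with a median of -1.9 kcal/mol; this step is not among those counted; it lies inside that span. For a further step of this class, take 1.9 kcal/mol off the value at M06-2X/def2-TZVP, and the result estimates that step's reaction energy at ωB97M-V/def2-TZVP, usually to within 0.6 kcal/mol, that span's farthest reach from its median; such a margin covers the move from one level to the other and says nothing of the error left at the second. For this step the rule yields -38.1 kcal/mol less 1.9 kcal/mol, that is -40.0 kcal/mol, where ωB97M-V/def2-TZVP gives -39.7 kcal/mol; the two values lie 0.3 kcal/mol apart, inside the margin.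

How often such an estimate holds was counted on some computed cases of the class; for further cases it may hold less often.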